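The dipole `[CH:7]#[N+:4][O-:8]` is a chain of three atoms: C7 carries one hydrogen, N4 the formal positive charge, O8 the formal negative charge. Its partner `C[C:2]1=[CH:3]CCC1=O` is a ring of five carbons with a ketone. The ring double bond runs from C2 to C3. C2 bears a methyl group and is bonded to the carbonyl carbon, while C3 bears a hydrogen and is bonded to a ring methylene.

Which bonds can form? The chain has two unlike ends and the double bond has two unlike carbons, and the fork lies there. On path 2, C7-C3 forms and O8-C2 forms, giving `C[C@:2]12[O:8][N:4]=[CH:7][C@H:3]1CCC2=O`, where the oxygen sits on the methyl-bearing carbon. On path 1, C7-C2 forms and O8-C3 forms, giving `C[C@]12C=NO[C@H]1CCC2=O`, where the methyl-bearing carbon is joined to the carbon of the dipole. In either case the reacting atoms form a ring of five atoms at the transition state.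

What would one expect from the structures alone? The forecaster mistook C7 for the dipole's nucleophilic end, which in a nitrile oxide like this one is the oxygen. It reasoned that the carbonyl group should leave C3 as the carbon a nucleophile would choose. The forecaster judged that C2 should be the poorer site for C7, since it carries the methyl group and stands next to the carbonyl. To the forecaster the slim oxygen end would reach the substituted carbon with less trouble than the carbon end would. The forecaster expected that path 2 would have the lower barrier.

A word on conventions: what follows is electronic energy at ωB97M-V/def2-TZVP on geometries from B3LYP-D3(BJ)/def2-SVP in the gas phase wherever nothing else is named, with each barrier counted from the separated molecules. On the two barriers, the blind forecast that path 2 would have the lower barrier does not hold: the barrier in electronic energy above the separated molecules at ωB97M-V/def2-TZVP//B3LYP-D3(BJ)/def2-SVP in the gas phase on path 2, 15.6 kcal/mol, and that on path 1, 14.7 kcal/mol, are about the same.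

How wide is the gap? In the calculation the barrier in electronic energy above the separated molecules at ωB97M-V/def2-TZVP//B3LYP-D3(BJ)/def2-SVP in the gas phase of path 1 and that of path 2 lie 0.9 kcal/mol apart, which counts as about the same. At the level of the geometries themselves, the barrier in electronic energy above the separated molecules at B3LYP-D3(BJ)/def2-SVP in the gas phase on path 2, 10.1 kcal/mol, and that on path 1, 10.6 kcal/mol, are about the same.

Where do the products lie? For the two fused rings, the reaction energy in electronic energy between the separate, relaxed molecules of the two sides at ωB97M-V/def2-TZVP//B3LYP-D3(BJ)/def2-SVP in the gas phase on path 1, -43.8 kcal/mol, is lower than that on path 2, -42.7 kcal/mol.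

What do the two saddle points share? Here the meaning of the terms is needed: by bond order is meant the Wiberg bond order in the IAO basis, by charge the IAO charge, at B3LYP-D3(BJ)/def2-SVP. As for position along the way, the transition state is early in both paths, and the two paths are about the same in the mean share of their change in bond order that the two forming bonds have made and the charge on O8, all at the transition state.

In what do they differ? One question is how evenly the two new bonds develop: the synchronicity at the transition state of path 1, 0.94, is larger than that at the transition state of path 2, 0.70. Within the saddle point that joins the dipole carbon to the hydrogen-bearing ring carbon, C7-C3 is further along than O8-C2 at the transition state of path 2.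

How is the charge spread over the reacting carbons? For the dipole carbon, the charge on C7 at the transition state of path 2, -0.15 e, is more negative than that at the transition state of path 1, -0.12 e. The ring carbons carry -0.13 e on C3 at the transition state of path 2 and -0.01 e on C2. The other saddle point shows -0.06 e on C2 at the transition state of path 1 and -0.07 e on C3.

Which way does the fork go by these barriers? The computed answer is that path 1 and path 2 lie too close to name a winner.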